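What does this step do to the bonds of its reactant, and what barrier belongs to it? In `COC(=O)c1ccc([C:3](=[CH2:4])[CH2:1][S@@:2](C)=[O:6])cc1>>COC(=O)c1ccc([C:3]([CH2:4][O:6][S:2]C)=[CH2:1])cc1`, C3 bears a benzene ring with a methyl ester group para to it, and C3 is joined by a double bond to the terminal methylene C4 and by a single bond to the methylene C1. C1 carries the sulfur S2, which bears a methyl group and the doubly drawn oxygen O6, and S2 is drawn as a stereocentre of one defined configuration. Both species are drawn neutral. The step drawn here, read from left to right, is a [2,3]-sigmatropic rearrangement of an allylic sulfoxide or selenoxide (the Mislow-Evans type). The reacting atoms are S2, C1, C3, C4 and O6, and at the saddle point they form a ring of five atoms. The new bond is C4-O6, which forms at the methylene end, where C4 bears two hydrogens and C3 as its only carbon neighbour. C1-S2 breaks. C3-C1 rises to a double bond, C4-C3 drops to a single bond, and S2-O6 drops to a single bond. The product, `COC(=O)c1ccc([C:3]([CH2:4][O:6][S:2]C)=[CH2:1])cc1`, is an allylic sulfenate ester: O6 now bridges C4 and S2, S2 bears only O6 and its methyl group, and C1 has become the terminal methylene on C3. On geometries from B3LYP-D3(BJ)/def2-SVP throughout: electronic energies in the gas phase, with barriers from the reactant at its lowest located minimum. This step's barrier reads 13.0 kcal/mol at B3LYP/def2-SVP and 13.3 kcal/mol at B3LYP-D3(BJ)/def2-SVP, a move by +0.3 kcal/mol. Its class, 115 steps computed alike, has a median of -0.8 kcal/mol for that change, with eight of ten from -1.5 kcal/mol to +0.1 kcal/mol: this step lies over the upper end of that span. The class's median move, -0.8 kcal/mol, is smaller than the allowance, so it is the allowance that counts; what carries over to a next step computed alike is the barrier at B3LYP/def2-SVP plus the class's median, with an allowance of 0.9 kcal/mol, as an estimate of the barrier at B3LYP-D3(BJ)/def2-SVP: eight of ten or more of the counted steps lay inside. With nothing added this step's barriers at B3LYP/def2-SVP and at B3LYP-D3(BJ)/def2-SVP lie 0.3 kcal/mol apart; with the median added the sum reads 12.2 kcal/mol and misses by 1.1 kcal/mol: outside the allowance; for this one step adding the median widens the miss. The 115 steps counted do not include this step. On the same geometries the more reliable ωB97M-V/def2-TZVP gives this step a barrier of 25.7 kcal/mol.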